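What changes in this step, and what does its barrier come to in two kinds of calculation?

Begin with the groups at the reacting atoms, as drawn in `F/[CH:6]=[CH:8]/[CH:1]=[CH2:9].CN(C)C(=O)[CH:4]=[CH2:2]>>CN(C)C(=O)[C@H:4]1[CH2:9][CH:1]=[CH:8][C@@H:6](F)[CH2:2]1`. As drawn, from left to right, this step is a Diels-Alder reaction.

The fluorine atom sits on C6, at one end of the four-carbon chain of the fluorobutadiene `[CH2:9]=[CH:1]/[CH:8]=[CH:6]/F`. The other end of that chain, C9, is a methylene end with no substituent. Along the chain the atoms run C6, C8, C1, C9, with double bonds at C8-C6 and C9-C1 and a single bond at C1-C8. The fluorine and C1 stand trans across the double bond between C6 and C8. The partner `[CH2:2]=[CH:4]C(=O)N(C)C` is an acrylamide: C4 bears the dimethylamide group through its carbonyl carbon, and C2 is a methylene end, joined to C4 by a double bond.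

Now the bonds. Two new carbon-carbon bonds form. C9-C4 joins the methylene end of the diene to the carbon that bears the dimethylamide group, and C6-C2 joins the carbon that bears fluorine to the methylene end of the partner. At each new bond, a substituted end meets an unsubstituted end. C9-C1, C8-C6 and C4-C2 each drop to a single bond, and C1-C8 rises to a double bond. At the saddle point the six reacting atoms form a ring, and the calculation has this transition state endo, with the amide carbonyl group s-cis to the C4-C2 double bond.

The product is a cyclohexene: a new six-membered ring with its one double bond at C1-C8, fluorine on C6 and the dimethylamide group on C4, both drawn as defined stereocentres.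

Both barriers are electronic energies in the gas phase, counted from the separated molecules, on geometries from B3LYP-D3(BJ)/def2-SVP. This step's barrier is 15.9 kcal/mol at M06-2X/def2-TZVP and 16.8 kcal/mol at ωB97M-V/def2-TZVP: it moves by +0.9 kcal/mol. Its class, 3,831 steps computed alike, has a median of +0.7 kcal/mol for that change, with eight of ten from -0.2 kcal/mol to +1.2 kcal/mol: this step lies inside that span. For a next step of this class computed alike: add the class's median to the barrier at M06-2X/def2-TZVP and allow for 0.9 kcal/mol: so near the sum came to the barrier at ωB97M-V/def2-TZVP in eight of ten or more of these steps. Tried on this step: 16.6 kcal/mol expected, 16.8 kcal/mol found at ωB97M-V/def2-TZVP: off by 0.2 kcal/mol, inside the allowance.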